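At the reactant end of the path the two partners share no bond. One partner, `[CH:4]#[N+:2][S-:5]`, is a chain of three heavy atoms: C4 bears one hydrogen and is joined by a triple bond to N2, and N2 is joined by a single bond to S5. The formal charges sit on this chain, positive on N2 and negative on S5. The other partner, `COC(=O)[C:8](C1CC1)=[O:6]`, has its reacting double bond between C8 and O6. C8 also carries a cyclopropyl ring and a methyl ester group. The reaction as drawn is `[CH:4]#[N+:2][S-:5].COC(=O)[C:8](C1CC1)=[O:6]>>COC(=O)[C@:8]1(C2CC2)[CH:4]=[N:2][S:5][O:6]1`. Two new bonds form, C4-C8 and S5-O6, so the two ends of the chain attach to the two atoms of that double bond. In the drawing C4-N2 goes from a triple to a double bond, and C8-O6 drops to a single bond. The product, `COC(=O)[C@:8]1(C2CC2)[CH:4]=[N:2][S:5][O:6]1`, holds a five-membered ring of two carbons, one nitrogen, one sulfur and one oxygen. In it C8 is bonded to C4, O6, the cyclopropyl ring and the ester group, C4 keeps its hydrogen and a double bond to N2, and S5 links N2 to O6.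

The step drawn here, read from left to right, is a 1,3-dipolar cycloaddition of a nitrile sulfide to a carbonyl group. This way round is one of two ways in which these two partners could add; calculation alone does not settle which way such partners take in an experiment.

Three matters stay open along the path: where the transition state lies, how high it stands, and how far the forming bonds have come there. The setting, unless another is named: electronic energy, B3LYP-D3(BJ)/def2-SVP, the gas phase, with a barrier measured from the complex of the two partners. The charges are IAO charges and the bond orders are of Wiberg's kind, in the IAO basis.

The atoms to watch are C4 and C8, and S5 and O6, the pairs of the two new bonds. The point at 2% of the stretch of the path in which the bonds change has an electronic energy at B3LYP-D3(BJ)/def2-SVP in the gas phase of 9.2 kcal/mol above the complex of the two partners, with 2.62 Å for C4-C8 (bond order 0.05), 2.78 Å for S5-O6 (0.05).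

Where does the transition state lie? The transition state lies at 48% of the stretch of the path in which the bonds change.

How high does the transition state stand? The calculation finds a barrier that comes to 20.7 kcal/mol above the complex of the two partners, in electronic energy at B3LYP-D3(BJ)/def2-SVP in the gas phase, and beside it stands a barrier that comes to 22.5 kcal/mol above the complex of the two partners, in electronic energy at ωB97M-V/def2-TZVP//B3LYP-D3(BJ)/def2-SVP in the gas phase. The path has a single stage.

How far have the forming bonds come at the transition state? The two forming bonds have made 40% of their change in bond order at the transition state, on average: by that measure (under 40% early, over 60% late) it is central; where it lies on the way, in per cent of the stretch, is another measure.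

The bonds to read again are C4-C8 and S5-O6. The point at 49% of the stretch of the path in which the bonds change has an electronic energy at B3LYP-D3(BJ)/def2-SVP in the gas phase of 20.6 kcal/mol above the complex of the two partners, with 1.94 Å for C4-C8 (bond order 0.45), 2.43 Å for S5-O6 (0.30). The point at 49% of that stretch is not the path's end: its energy stands 25.6 kcal/mol above the minimum at the product end of the path. The calculation assigns the step a -5.0 kcal/mol reaction energy between the minima at the two ends of the path, in electronic energy at B3LYP-D3(BJ)/def2-SVP in the gas phase. This step's reaction energy is better taken from ωB97M-V/def2-TZVP, which on the same geometries gives -17.9 kcal/mol.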